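How high is the barrier for this step, and how much does that number depend on the level of theory?

Let us begin with the reaction as drawn and with the groups around its reacting atoms: `COC(=O)[C@H]1[C@@H](Cl)[C@@H:3]2[CH:6]=[CH:2][C@H:1]1[C:7](=O)[O:9]2>>O=[C:7]=[O:9].COC(=O)[C@H]1[C@@H](Cl)[CH:3]=[CH:6][CH:2]=[CH:1]1`. C1 carries the carbonyl carbon C7 and stands next to the ring carbon with the ester group. C3 carries the oxygen O9 and stands next to the ring carbon with the chlorine. C7 and O9 are bonded to each other, and this pair bridges a six-membered carbon ring from C1 to C3. C1 and C3 are also linked through C2 and C6, which share a double bond.

Now read across the arrow. C1-C7 breaks and C3-O9 breaks. C1-C2 rises to a double bond, and so does C6-C3. C2-C6 drops to a single bond. O9-C7 rises to a double bond, and that fragment leaves as carbon dioxide. The ring carbons with the chlorine and the ester group keep their bonds as drawn.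

As drawn, from left to right, this step is a retro-Diels-Alder loss of carbon dioxide from the bicyclic adduct of a 2-pyrone and an alkene.

Two questions are open. How high is the saddle point above the reactant? And how far does that height differ from one level to the next, with the reaction energy beside it?

The saddle point and the minima on both sides were optimised at B3LYP-D3(BJ)/def2-SVP, and every other level here is a single point on those geometries. We need a starting value, and with it a convention: the level here is B3LYP-D3(BJ)/def2-SVP in the gas phase and the kind of energy electronic energy, save where another is named; a barrier is measured from the reactant at its lowest located minimum. For the saddle point the calculation finds a barrier of 34.6 kcal/mol above the reactant at its lowest located minimum, in electronic energy at B3LYP-D3(BJ)/def2-SVP in the gas phase. Across the whole step stands a -9.3 kcal/mol reaction energy between the separate, relaxed molecules of the two sides, in electronic energy at B3LYP-D3(BJ)/def2-SVP in the gas phase.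

What happens if we keep the functional and change the basis set? On those geometries the calculation gives a barrier of 34.2 kcal/mol above the reactant at its lowest located minimum, in electronic energy at B3LYP-D3(BJ)/6-31G(d)//B3LYP-D3(BJ)/def2-SVP in the gas phase. For the whole step the same geometries carry a -8.5 kcal/mol reaction energy between the separate, relaxed molecules of the two sides, in electronic energy at B3LYP-D3(BJ)/6-31G(d)//B3LYP-D3(BJ)/def2-SVP in the gas phase. In electronic energy in the gas phase, the change from B3LYP-D3(BJ)/def2-SVP to B3LYP-D3(BJ)/6-31G(d)//B3LYP-D3(BJ)/def2-SVP moves the barrier, counted from the reactant at its lowest located minimum, by 0.4 kcal/mol, which counts as about the same.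

Now let us change the functional and the basis set in one move. The same structures carry a barrier of 38.5 kcal/mol above the reactant at its lowest located minimum, in electronic energy at PBE0-D3(BJ)/def2-TZVP//B3LYP-D3(BJ)/def2-SVP in the gas phase. The two sides are now linked by a -6.8 kcal/mol reaction energy between the separate, relaxed molecules of the two sides, in electronic energy at PBE0-D3(BJ)/def2-TZVP//B3LYP-D3(BJ)/def2-SVP in the gas phase. In electronic energy in the gas phase, the change from B3LYP-D3(BJ)/def2-SVP to PBE0-D3(BJ)/def2-TZVP//B3LYP-D3(BJ)/def2-SVP raises the barrier, counted from the reactant at its lowest located minimum, by 3.9 kcal/mol.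

One level remains. On those geometries it yields a barrier of 41.6 kcal/mol above the reactant at its lowest located minimum, in electronic energy at M06-2X/6-311+G(d,p)//B3LYP-D3(BJ)/def2-SVP in the gas phase. Between the two sides it yields a -8.5 kcal/mol reaction energy between the separate, relaxed molecules of the two sides, in electronic energy at M06-2X/6-311+G(d,p)//B3LYP-D3(BJ)/def2-SVP in the gas phase. In electronic energy in the gas phase, the change from B3LYP-D3(BJ)/def2-SVP to M06-2X/6-311+G(d,p)//B3LYP-D3(BJ)/def2-SVP raises the barrier, counted from the reactant at its lowest located minimum, by 7.0 kcal/mol.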